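In `C/[C:7]([N:4]=[N+:5]=[N-:1])=[N:3]\C1CCCC1>>C[c:7]1[n:4][n:5][n:1][n:3]1C1CCCC1`, one bond has to be made, N3-N1, and no bond has to be broken outright. The remaining work is a reshuffling of bond orders along a chain of atoms that closes on itself. The reactant on the left is an imidoyl azide: C7 carries a methyl group, is joined by a double bond to N3 and by a single bond to N4, the inner nitrogen of the azide chain N4, N5, N1. N3 in turn carries a cyclopentyl group. As drawn, the azide chain has its formal positive charge on N5, the central nitrogen, and its formal negative charge on N1, the terminal nitrogen. The drawn double bond between C7 and N3 fixes the substituents: the methyl group on C7 and the cyclopentyl group on N3 stand on the same side, so the azide chain stands opposite the cyclopentyl group across that bond. N3 has no substituent on the side facing the chain. Counting along the backbone, N3, C7, N4, N5 and N1 make an open chain of five atoms, and its two ends are N3 and N1. Joining those ends is the whole of the bond-making: N3-N1 closes the ring. The methyl group and the cyclopentyl group each stay on their atoms. The product on the right is a tetrazole, a five-membered ring of four nitrogens and one carbon, with the methyl group on C7 and the cyclopentyl group on N3. Its formal charges have gone: neither N5 nor N1 carries one as drawn. Written with alternating bonds, the ring has a double bond at C7-N4, so C7-N4 rises to a double bond, and N3-C7 and N4-N5 each drop to a single bond. N5-N1, drawn double in the azide chain, becomes a ring bond. Reactant and product are isomers, since no atom is gained or lost. What remains to ask is how high the barrier to this ring closure stands. No structure was relaxed in a solvent: each number there rests on single points at the gas-phase geometries and is set against the gas phase; energies are electronic, at B3LYP-D3(BJ)/def2-SVP, the barrier counted from the minimum at the reactant end of the path; 0.5 kcal/mol or less counts as about the same. The calculation gives the ring closure a barrier of 12.8 kcal/mol in the gas phase. For acetonitrile, the conductor-like model lowers the barrier by 0.8 kcal/mol; SMD lowers it by 1.5 kcal/mol. For toluene, the conductor-like model lowers the barrier by 0.4 kcal/mol; SMD lowers it by 1.0 kcal/mol: the first counts as about the same as in the gas phase. Acetonitrile and toluene leave the barrier about where the other does, 0.4 kcal/mol apart, both in the conductor-like model. Charges are IAO charges. The labelled atoms are C7 and the four nitrogens N1, N3, N4 and N5, the atoms of the ring as drawn in the product; at them N3-N1 forms, C7-N4 gains double-bond character, N3-C7 and N4-N5 each drop to a single bond and N5-N1 changes its order. Signs aside, the labelled atoms bear 0.22 e less charge at the transition state than at the reactant end of the path. Of every 100 steps computed alike whose labelled atoms bear over 0.10 e less charge, signs aside, at the transition state, acetonitrile in the conductor-like model lowers the barrier in 31, leaves it about the same in 36 and raises it in 33: this step is one of the 31 with the lower barrier; in SMD acetonitrile lowers this step's barrier.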